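The alkene `COC(OC)[C:3](C)=[CH2:9]` carries a methyl group and a dimethoxymethyl group on C3, and its other end, C9, is an unsubstituted methylene. In `CC(C)(C)O[C:3](C)=[CH2:9]` the methyl group stays on C3 and a tert-butoxy group stands in place of the dimethoxymethyl group. The changed group sits on an atom that gains a bond: the dipole `[CH2:4]=[NH+:6][CH2-:2]` adds across the double bond, as drawn in `[CH2:4]=[NH+:6][CH2-:2].COC(OC)[C:3](C)=[CH2:9]>>COC(OC)[C@@:3]1(C)[CH2:2][NH:6][CH2:4][CH2:9]1`, with C2 bonding to C3 and C4 bonding to C9, and a ring of five atoms closes. In the dimethoxymethyl group a saturated carbon stands between C3 and the two oxygens, whereas the tert-butoxy group is joined to C3 through its oxygen.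

The forecaster reasoned that the dipole would be strongly nucleophilic, with its reactivity governed by how low the partner's empty orbital lay. It expected the two oxygens of the dimethoxymethyl group to pull electron density inductively and to lower that orbital slightly. The oxygen on C3 of the tert-butoxy partner should conjugate with the double bond and raise that orbital, and it would make a poor match for the electron-rich dipole. The forecaster judged that this mismatch would dominate. The forecaster expected the dimethoxymethyl member to have the lower barrier, and it guessed a size for the gap.

Unless the sentence names something else, read every energy as electronic energy at ωB97M-V/def2-TZVP on geometries from B3LYP-D3(BJ)/def2-SVP in the gas phase and every barrier as measured from the separated molecules. The members are compared by their exo transition states, and the endo ones are left out. Endo and exo go by the alkene's methyl group here, and not by the group that is varied. The blind forecast that the dimethoxymethyl member would have the lower barrier holds: the barrier in electronic energy above the separated molecules at ωB97M-V/def2-TZVP//B3LYP-D3(BJ)/def2-SVP in the gas phase for the dimethoxymethyl member, 0.4 kcal/mol, is lower than that for the tert-butoxy member, 5.7 kcal/mol. As for the size of the gap, the blind forecast of 3.0 kcal/mol for the gap by which the dimethoxymethyl member would lie below the other, both barriers taken in electronic energy above the separated molecules at ωB97M-V/def2-TZVP//B3LYP-D3(BJ)/def2-SVP in the gas phase, came out 2.3 kcal/mol too small. In the calculation, the barrier in electronic energy above the separated molecules at ωB97M-V/def2-TZVP//B3LYP-D3(BJ)/def2-SVP in the gas phase of the tert-butoxy member lies 5.3 kcal/mol above that of the dimethoxymethyl member.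

Now the transition states. The bond to ask about is C2-C3, which forms at the atom that carries the changed group. By bond order is meant the Wiberg bond order in the IAO basis, by charge the IAO charge, at B3LYP-D3(BJ)/def2-SVP. For this bond, the share of its change in bond order that C2-C3 has made at the transition state of the dimethoxymethyl member, 21%, is smaller than that at the transition state of the tert-butoxy member, 27%. At the substituted alkene carbon, the charge on C3 at the transition state of the tert-butoxy member, 0.18 e, is more positive than that at the transition state of the dimethoxymethyl member, -0.03 e. At the methylene end of the alkene, the charge on C9 at the transition state of the dimethoxymethyl member, -0.33 e, is more positive than that at the transition state of the tert-butoxy member, -0.36 e. The two members are about the same in the share of its change in bond order that C4-C9 has made, the charge on C4 and the charge on C2, all at the transition state. Within the first member, at the transition state of the dimethoxymethyl member, C4-C9 and C2-C3 are about equally far along, and in the second, at the transition state of the tert-butoxy member, C2-C3 and C4-C9 are about equally far along. The transition state is early in both members.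

The step closes on the ring products `COC(OC)[C@]1(C)CCNC1` and `CC(C)(C)O[C@]1(C)CCNC1`. At this end of the path, the reaction energy in electronic energy between the separate, relaxed molecules of the two sides at ωB97M-V/def2-TZVP//B3LYP-D3(BJ)/def2-SVP in the gas phase for the tert-butoxy member, -66.7 kcal/mol, is higher than that for the dimethoxymethyl member, -73.1 kcal/mol. For comparison, the barrier in electronic energy above the separated molecules at B3LYP-D3(BJ)/def2-SVP in the gas phase for the dimethoxymethyl member, -3.0 kcal/mol, is lower than that for the tert-butoxy member, 3.5 kcal/mol.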